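An aryl ring on one alkyne carbon, a lone hydrogen on the other, and on the partner a sulfur carrying a methyl and a hydroxyl group: that is what sits at the reacting atoms in `COc1cccc([C:4]#[CH:5])c1.C[S:6][OH:9]>>COc1cccc([C:4](=[CH2:5])[S@@:6](C)=[O:9])c1`. As drawn, from left to right, this step is a syn addition of a sulfenic acid to an alkyne over five centres, giving the vinyl sulfoxide. C4 is the alkyne carbon attached to the ring, whose methoxy group stands meta to it, and C5 is the terminal alkyne carbon. In the acid, S6 holds the methyl group and O9, and H9 sits on O9. Two bonds form and one breaks. O9-H9 breaks, and that hydrogen ends up on the terminal carbon as the new C5-H9 bond. C4-S6 forms at the ring-bearing carbon. C5-C4, a triple bond in the alkyne, is a double bond in the product, and the sulfur-oxygen single bond of the acid is drawn double there. New in the product: C4 bears sulfur beside the ring, C5 is a methylene end, and S6 is a stereocentre, a sulfoxide sulfur with methyl, O9 and C4 around it. Geometries from B3LYP-D3(BJ)/def2-SVP; on them electronic energies in the gas phase, barriers from the separated molecules. Between M06-2X/def2-TZVP and ωB97M-V/def2-TZVP this step's barrier moves by -0.9 kcal/mol: from 12.9 kcal/mol to 12.0 kcal/mol. In its class, 338 steps computed alike, the same change comes to -0.6 kcal/mol in the median and to between -1.1 kcal/mol and -0.3 kcal/mol in eight of ten: this step lies inside that span. The barrier at ωB97M-V/def2-TZVP of a next step computed alike is estimated by its barrier at M06-2X/def2-TZVP with the class's median added, give or take 0.5 kcal/mol: for eight of ten or more of the counted steps the allowance was enough. By themselves this step's two barriers differ by 0.9 kcal/mol; once the median is added the distance is 0.3 kcal/mol (the sum: 12.3 kcal/mol): within the allowance. The 338 steps counted include this step.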